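`COC[C@@H:2]1[CH2:8][CH:5]=[N:9]1`

Both reactions open a four-membered ring made of one nitrogen and three carbons, and both end in an open chain. The ring atoms are C2, C8, C5 and N9, with a double bond between C5 and N9. In each reaction C8-C2 breaks, C8-C5 rises to a double bond, N9-C2 rises to a double bond, and C5-N9 drops to a single bond. The methoxymethyl member runs as `COC[C@@H:2]1[CH2:8][CH:5]=[N:9]1>>COC/[CH:2]=[N:9]/[CH:5]=[CH2:8]`, and the 4-fluorophenyl member runs as `Fc1ccc([C@@H:2]2[CH2:8][CH:5]=[N:9]2)cc1>>Fc1ccc(/[CH:2]=[N:9]/[CH:5]=[CH2:8])cc1`.

The one change is the group on C2. In `COC[C@@H:2]1[CH2:8][CH:5]=[N:9]1` a methylene carbon stands on C2 and carries the methoxy oxygen. In `Fc1ccc([C@@H:2]2[CH2:8][CH:5]=[N:9]2)cc1` a carbon of a benzene ring is bonded directly to C2, with the fluorine on the ring carbon opposite that point of attachment. The group therefore sits on an atom of the bond that breaks, and that same atom is also the carbon of N9-C2. Three questions are open. How high is the barrier with each group? What does the breaking bond look like at each saddle point? Where does each step end in energy?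

The barrier comes next. Barriers are counted from the reactant at its lowest located minimum; unless something else is named they are given in electronic energy, in the gas phase, at ωB97M-V/def2-TZVP//B3LYP-D3(BJ)/def2-SVP. In the calculation, from the 4-fluorophenyl member to the methoxymethyl member the barrier in electronic energy above the reactant at its lowest located minimum at ωB97M-V/def2-TZVP//B3LYP-D3(BJ)/def2-SVP in the gas phase goes up by 5.6 kcal/mol, from 29.4 kcal/mol to 35.0 kcal/mol.

At the saddle point of each member, the bond to examine is the one that ends at the substituted carbon. How long has C8-C2 become? C8-C2 at the transition state of the 4-fluorophenyl member, 2.09 Å, and that bond at the transition state of the methoxymethyl member, 2.09 Å, are about the same. How far along the path does each saddle point stand? Bond orders are Wiberg bond orders in the IAO basis, at B3LYP-D3(BJ)/def2-SVP. In the calculation, the transition state is central in both members.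

The open chains are `C=C/N=C/COC` and `C=C/N=C/c1ccc(F)cc1`, and in each the group now stands on a carbon double-bonded to nitrogen. What energy separates each ring from its chain? The reaction energy in electronic energy between the separate, relaxed molecules of the two sides at ωB97M-V/def2-TZVP//B3LYP-D3(BJ)/def2-SVP in the gas phase for the methoxymethyl member, -4.4 kcal/mol, is higher than that for the 4-fluorophenyl member, -9.6 kcal/mol.

One further comparison takes the barriers from the method that supplied the geometries. The barrier in electronic energy above the reactant at its lowest located minimum at B3LYP-D3(BJ)/def2-SVP in the gas phase for the 4-fluorophenyl member, 25.5 kcal/mol, is lower than that for the methoxymethyl member, 33.0 kcal/mol.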